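We begin with the bonds that change in this step, `C/C(=C/CC[C:7](C)=[O:5])CC1=CC(C)(C)CC1=O.[IrH+:6]<-1<-2<-3<-45(<-[cH]6[cH-]4[cH]1[cH]3[cH]62)<-[NH2:4]CC[N:2]5S(=O)(C)=O>>C/C(=C/CC[C@@H:7](C)[OH:5])CC1=CC(C)(C)CC1=O.[Ir+:6]1<-2<-3<-4<-5([NH:4]CC[N:2]1S(=O)(C)=O)<-[cH]1[cH]2[cH]5[cH-]4[cH]31`. By the drawing, C7-H6 and O5-H4 form while Ir6-H6 and N4-H4 break. The step is the reduction of a carbonyl group by an iridium hydride and the amine bound beside it. On the board, H6 sits on Ir6, H4 sits on N4, and O5 is the oxygen of a ketone at C7, which carries a methyl group and a chain with an alkene ending in a cyclopentenone. The carbonyl of that ring takes no part in the drawn change. What sits on the metal? At the start Ir6 bears cyclopentadienyl and a mesylated ethylenediamine. An arrow shows a ligand atom that lends electrons to the metal, and neighbouring carbons with arrows are held side-on as one unit. The charges drawn on the metal and on its ring cancel, and the complex is neutral. The neural network potential OrbMol v2 supplied both geometries and energies. The two molecules lie together as a single complex at the start and at the end.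

The forecaster had the drawing, the kind of step, the method and a note on the starting form, but no number. The forecaster took the electron-rich ring, which bears no substituents, as crowding the incoming ketone very little. The methanesulfonyl group on N2 seemed to draw electron density from iridium, leaving the hydride less eager to depart, while N2 and N4 together supported the electron-poor amido-type fragment formed afterwards. The forecaster judged the proton on N4 acidic enough to be hydrogen-bonded to O5 already in the starting minimum, and it reasoned toward a concerted outer-sphere saddle, a ring through Ir6, H6, C7, O5, H4 and N4, with hydride transfer leading and proton transfer lagging. It judged C7 moderately electrophilic and unconjugated, paying no resonance penalty, left the remote alkene and enone as spectators, and expected a modest barrier. It reasoned that trading a metal hydride and a ketone for an alcohol and an unsaturated metal struck a rough balance, and, with partners at hand for the alcohol to hydrogen-bond with, it expected a step only slightly uphill. The saddle was pictured as fairly central but slightly early, with H6 still far from C7 and only somewhat stretched away from Ir6.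

We turn the board over to the calculation. OrbMol v2 aims to copy ωB97M-V/def2-TZVPD; a small network trained at this level on like steps corrected the electronic energies. The electronic energies contain no zero-point energy, and a hydrogen moves in this step. The scale is gas-phase electronic energy, from the first minimum. We read a climb of 25.9 kcal/mol to the saddle point off the profile. A single arrangement and conformer of the partners was followed, and a lower one is not ruled out. The second minimum sits 9.8 kcal/mol above the first, and the ledger also holds a return barrier of 16.1 kcal/mol. Verdicts go up first on the energies: the forecast of 9.0 kcal/mol for the barrier proved 16.9 kcal/mol too low, and the forecast of 1.0 kcal/mol for end minus start lay 8.8 kcal/mol too low.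

We walk along the moving hydrogens next. What happens to H6 on the metal side? At the outset Ir6-H6 is 1.59 Å, at the top 1.83 Å. And on the carbon side? C7-H6 passes from 1.26 Å at the top to 1.10 Å at the finish, and the angle Ir6-H6-C7 is 150° at the top. Where does H4 go? N4-H4 is 1.02 Å at the outset and 1.23 Å at the top, and O5-H4 is 0.97 Å at the finish. At the saddle point the hydride lies nearer to carbon than to the metal but still bridges both, and the proton is on the move. No length is given for O5-H4 at the saddle, where the method is less sure. What does the carbonyl do meanwhile? O5-C7 comes to 1.32 Å at the top, against 1.22 Å at the outset and 1.42 Å at the finish. And the nitrogens on iridium? Ir6-N4 moves from 2.13 Å through 2.07 Å at the top to 1.94 Å, and Ir6-N2 is 2.13 Å at the outset, 2.09 Å at the top and 2.02 Å at the finish. The last entries go up beside the earlier verdicts: the guess of 1.58 Å for C7-H6 at the transition state ended up 0.32 Å too long, and the guess of 1.71 Å for Ir6-H6 at the saddle point ended up 0.12 Å too short.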